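The methyl member: `C[CH:6]=[C:5]=O.c1csc([CH:3]=[O:7])c1>>C[C@@H:6]1[C:5](=O)[O:7][C@@H:3]1c1cccs1`

The bromo member: `O=[C:5]=[CH:6]Br.c1csc([CH:3]=[O:7])c1>>O=[C:5]1[C@@H:6](Br)[C@@H:3](c2cccs2)[O:7]1`

Each of the two reactions drawn here, read from left to right, is a [2+2] cycloaddition of a ketene with a carbonyl compound to a beta-lactone.

One group separates the two drawings: the methyl member has a methyl group on C6 of the ketene, and the bromo member has a bromine atom on that same carbon. C6 gains a bond in the reaction, so the changed group sits directly on a reacting atom, one bond away from C5, which also gains a bond. Apart from that group, the two ketenes read alike: C6 bears one hydrogen and is double-bonded to C5, and C5 is double-bonded to an oxygen. The partner is the same molecule in each member, an aldehyde on a thiophene ring, with C3 as the aldehyde carbon and O7 as its oxygen. Two bonds form in each member: C6-C3 joins the ketene's end carbon to the aldehyde carbon, and C5-O7 joins the ketene's central carbon to the aldehyde oxygen. No bond breaks as drawn; C6-C5 drops to a single bond, and C3-O7 drops to a single bond. Each product is a four-membered ring of C6, C5, O7 and C3, a beta-lactone. C5 keeps its outer oxygen as the ring carbonyl, C3 bears the thiophene ring, and C6 keeps its hydrogen and the changed group.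

A gap is called only where it is larger than 1.0 kcal/mol; no structure is optimised anew for the other kind of energy: geometries and harmonic frequencies are those of B3LYP-D3(BJ)/def2-SVP; for either member a barrier is the height above the separated molecules; all barriers here come from one level, B3LYP-D3(BJ)/def2-SVP, in the gas phase; the free energies are for 298.15 K, each molecule taken as an ideal gas at 1 atm; the free energy, unlike the electronic energy, counts that two separate molecules give up free motion to reach one saddle point.

The barriers in electronic energy are 17.7 kcal/mol for the methyl member and 13.0 kcal/mol for the bromo member: the bromo member has the lower barrier, by 4.7 kcal/mol.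

In free energy one finds a barrier of 31.5 kcal/mol for the methyl member and of 27.0 kcal/mol for the bromo member, a gap of 4.5 kcal/mol with the bromo member as the lower.

The methyl member's barrier moves by +13.8 kcal/mol from electronic energy to free energy, the bromo member's by +14.0 kcal/mol; the bromo member's barrier less the methyl member's makes a gap of -4.7 kcal/mol before the change and of -4.5 kcal/mol after, a move of 0.2 kcal/mol.

Taking the counted pairs of the class together, 461 pairs of 357 reactions, a barrier's move has a median size of 14.1 kcal/mol, a gap's move one of 0.3 kcal/mol, and eight of ten gaps move by no more than 0.8 kcal/mol; counted over the 338 pairs whose gap is called in electronic energy: the same order in free energy in 325, the other order in none, too close to call in 13; this pair is among those counted.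

Should a further pair of this class come up, the gap in electronic energy carries over to free energy as it is, within 0.8 kcal/mol in eight cases of ten; a single barrier is another matter: its median move, 14.1 kcal/mol, is at least twice the gap's, 0.3 kcal/mol; the 0.8 kcal/mol comes from the spread of the gaps' moves and says nothing of the error of the harmonic treatment.

Here the gap moves by 0.2 kcal/mol, which is within the allowance of 0.8 kcal/mol; the pair's order holds: the bromo member has the lower barrier in electronic energy and in free energy.

How often such an estimate holds was counted on some computed cases of the class; for further cases it may hold less often.

Outside that comparison, on the same geometries, the more reliable ωB97M-V/def2-TZVP gives electronic barriers of 25.3 kcal/mol for the methyl member and 20.6 kcal/mol for the bromo member.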